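On seeing the two structures, the forecaster thought of a shift of the formyl group from one carbon to another, with one carbon between them. The reactant is `N=[C:6]=[CH:3][CH:8](N)[CH:4]=O` and the product is `[H]/N=[C:6]([CH:4]=O)/[CH:3]=[CH:8]\N`. As drawn, C8 in the reactant bears the amino group and the formyl carbon C4, and it is bonded to C3, which is bonded in turn to C6. In the product C4 is bonded to C6. The bond C4-C8 breaks and the bond C6-C4 forms; C6-C3 drops to a single bond, and C3-C8 rises to a double bond. The four reacting atoms C4, C8, C3 and C6 form a ring of four at the transition state.

The forecaster reasoned that the amino group would let its carbon take up positive charge as the formyl carbon departs. It reasoned that the formyl carbon would carry the electron pair and would be handed to the carbon that the forecaster pictured as the electrophilic site of the cumulated system. This pairing was expected to bring the barrier below that of an unassisted four-centre carbon shift. The forecaster argued that a cost should remain, since the migrating carbon would have to bridge two atoms held apart by a third, and since a whole single bond between carbons would have to be given up. For the geometry, the forecaster judged that the conjugation gained in the product should place the transition state centrally. It expected the breaking bond to be stretched and the forming bond to be somewhat longer than the breaking one.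

Set beside this reasoning is the saddle point of the calculation, beginning with its geometry. It shows C4-C8 at 2.09 Å and C6-C4 at 2.10 Å at the transition state. On the comparison of the two distances: C4-C8 at the transition state, 2.09 Å, and C6-C4, 2.10 Å, are about the same. How much bonding remains at these distances needs a definition: the bond orders are of Wiberg's kind, in the IAO basis and the charges are IAO charges, at B3LYP-D3(BJ)/def2-SVP on the data set's geometries. By that definition the calculation gives C4-C8 with a bond order of 0.34 at the transition state and C6-C4 with a bond order of 0.34. The two bonds of the carbon chain inside the ring appear as C6-C3 with a bond order of 1.22 and C3-C8 with a bond order of 1.23. Counted as shares of each bond's own change, C4-C8 has made 65% of its change in bond order, and C6-C4 has made 35% of its change in bond order. On the two changing bonds: C4-C8 is further along than C6-C4 at the transition state. For the pair as a whole, on average the two forming and breaking bonds stand at 50% of their change in bond order at the transition state. The charges that the calculation assigns to the three carbons of the transfer are 0.20 e on C4, 0.06 e on C6 and -0.08 e on C8. The guess that C8 would take up positive charge is not borne out by these charges, which leave it slightly negative.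

The energies need their convention stated: what follows is electronic energy at B3LYP-D3/TZVP in the gas phase wherever nothing else is named, with each barrier counted from the reactant as the data set optimised it on its own. The RGD1 data set reports no path followed from this saddle point at a DFT level; it assigned the saddle point to this reaction with a trained classifier; the energies, at B3LYP-D3/TZVP, are the set's own, and the bond orders and charges are ours, at B3LYP-D3(BJ)/def2-SVP on the set's geometries. The data set lists this step in the opposite direction: the side told here as the reactant is the one that it lists as the product, and the barrier told here is counted from the data set's own energies of the saddle point and of that side. For the height of the saddle point the calculation gives a 54.5 kcal/mol barrier in electronic energy at B3LYP-D3/TZVP in the gas phase (above the reactant as the data set optimised it on its own). Between the two sides it gives a reaction energy of -21.4 kcal/mol in electronic energy at B3LYP-D3/TZVP in the gas phase (between the molecules of the two sides, each as the data set optimised it on its own). For the back reaction it gives a reverse barrier of 75.9 kcal/mol in electronic energy at B3LYP-D3/TZVP in the gas phase (above the product as the data set optimised it on its own).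

The verdicts can now be taken item by item. On the breaking bond: the blind forecast of 2.05 Å for C4-C8 at the transition state came out 0.04 Å too short, which counts as a hit. On the forming bond: the forecast of 2.15 Å for C6-C4 came out 0.05 Å too long, which counts as a hit. On the position of the saddle point: the blind forecast that the transition state would be central holds: the saddle point is central. On the barrier: the blind forecast of 32.0 kcal/mol for the barrier in electronic energy at B3LYP-D3/TZVP in the gas phase (above the reactant as the data set optimised it on its own) came out 22.5 kcal/mol too low.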